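`O=[N+]([O-])[C@H:8]1[CH:6]=[N:7][CH2:4]1>>O=[N+]([O-])/[CH:8]=[CH:6]\[N:7]=[CH2:4]`

`CCOC(=O)[C@H:8]1[CH:6]=[N:7][CH2:4]1>>CCOC(=O)/[CH:8]=[CH:6]\[N:7]=[CH2:4]`

As drawn, from left to right, either reaction is a four-electron ring opening of a 1-azetine.

The single change between the two structures is the group on C8: a nitro group in the nitro member, an ethoxycarbonyl group in the ethoxycarbonyl member. The rest of the two drawings is alike. Each molecule is a four-membered ring of C8, C6, N7 and C4, with a double bond between C6 and N7, a methylene carbon at C4 and one hydrogen on each of C6 and C8. C8 is a stereocentre as drawn. In both reactions C8-C4 breaks and the ring opens. C8-C6 rises to a double bond, N7-C4 rises to a double bond, and C6-N7 drops to a single bond. The changed group sits directly on C8, an atom of the bond that breaks. Each product is an open chain of C4, N7, C6 and C8, with a methylene end at C4 and the changed group at the C8 end. Its C8-C6 double bond is drawn with that group and N7 on the same side.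

The zero of both barriers is the reactant at its lowest located minimum; at 1.0 kcal/mol or less a gap counts as too close to call; electronic energy and the gas phase hold for every barrier here; each structure is the one optimised at B3LYP-D3(BJ)/def2-SVP, whatever the level of its energy.

The nitro member's barrier stands at 35.1 kcal/mol and the ethoxycarbonyl member's at 31.6 kcal/mol at B3LYP-D3(BJ)/def2-SVP; between the two lies a gap of 3.5 kcal/mol, the ethoxycarbonyl member being the lower.

At B3LYP-D3(BJ)/def2-TZVP the barrier is 33.9 kcal/mol for the nitro member and 30.8 kcal/mol for the ethoxycarbonyl member; the ethoxycarbonyl member's is the lower by 3.1 kcal/mol.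

Going from B3LYP-D3(BJ)/def2-SVP to B3LYP-D3(BJ)/def2-TZVP, the barrier of the nitro member moves by -1.2 kcal/mol, that of the ethoxycarbonyl member by -0.8 kcal/mol; the gap, the ethoxycarbonyl member's barrier less the nitro member's, goes from -3.5 kcal/mol to -3.1 kcal/mol: a move of 0.4 kcal/mol.

Over 399 counted pairs, made of 336 reactions of this class, the same change of level moves a barrier by 1.3 kcal/mol in the median and a pair's gap by 0.3 kcal/mol, sizes without sign; eight of ten gaps move by 1.0 kcal/mol or less; the order that is called at B3LYP-D3(BJ)/def2-SVP, in 266 pairs, stands at B3LYP-D3(BJ)/def2-TZVP in 243, is turned round in none and is too close to call in 23; this pair is among those counted.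

Where a further pair of the class comes in, the estimate of the gap at B3LYP-D3(BJ)/def2-TZVP is the gap at B3LYP-D3(BJ)/def2-SVP, to within 1.0 kcal/mol in eight cases of ten; against a gap's 0.3 kcal/mol, a barrier's own median move is 1.3 kcal/mol: twice as much or more; these numbers leave aside how near either level comes to the truth.

With 0.4 kcal/mol, the move of this pair's gap lies within the 1.0 kcal/mol that eight of ten keep; the pair's order holds: the ethoxycarbonyl member has the lower barrier at B3LYP-D3(BJ)/def2-SVP and at B3LYP-D3(BJ)/def2-TZVP.

How often such an estimate holds was counted on some computed cases of the class; for further cases it may hold less often.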